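Which bonds have to be made and broken in the step `C[C:6](=[O:10])[CH:3]=[C:2]=[O:1].COC(=O)[CH:9]=[O:7]>>COC(=O)[C@H:9]1[O:10][C:6](C)=[CH:3][C:2](=[O:1])[O:7]1`, and what barrier does it have in two kinds of calculation? The step drawn here, read from left to right, is a [4+2] cycloaddition of an alpha-oxoketene with a carbonyl compound to a 1,3-dioxin-4-one. The bonds to make are O10-C9 and C2-O7, and no bond breaks outright. Four bonds of the drawn framework change instead: C9-O7 drops to a single bond, O10-C6 drops to a single bond, C3-C2 drops to a single bond, and C6-C3 rises to a double bond. The ketene is `C[C:6](=[O:10])[CH:3]=[C:2]=[O:1]`. Its carbon C2 has no hydrogen and is double-bonded to O1 and to C3; C3 bears one hydrogen and is joined by a single bond to the ketone carbon C6, which holds the carbonyl oxygen O10 and a methyl group. The atoms O10, C6, C3 and C2 thus form an open chain with oxygen at one end and the ketene carbon at the other. The other molecule is methyl glyoxylate, `COC(=O)[CH:9]=[O:7]`, an aldehyde whose carbonyl carbon C9 bears one hydrogen and a methyl ester group and whose carbonyl oxygen is O7. It brings the two atoms C9 and O7 to the chain. The new ring in `COC(=O)[C@@H:9]1[O:7][C:2](=[O:1])[CH:3]=[C:6](C)[O:10]1` is six-membered, running through C9, O10, C6, C3, C2 and O7. C9 now bears two ring oxygens beside its hydrogen and ester group and is a stereocentre, C6 carries the methyl group on the ring double bond, and C2 is a ring carbonyl carbon holding O1. On geometries from B3LYP-D3(BJ)/def2-SVP throughout: electronic energies in the gas phase, with barriers from the complex of the two partners. The two molecules first bind to a complex that lies 3.8 kcal/mol below them at B3LYP/def2-SVP; from the separated molecules the saddle point stands at 2.2 kcal/mol: the barriers here count from the complex, where the climb starts. The depth of the complex is no sharp number here: in a double-zeta basis close partners borrow each other's basis functions, and that lowers both the complex and the transition state by a few kcal/mol against the separated molecules. From B3LYP/def2-SVP to B3LYP-D3(BJ)/def2-SVP this step's barrier goes from 6.0 kcal/mol to 6.6 kcal/mol: by +0.6 kcal/mol. Eight of ten of the 248 steps of its class computed alike show a move between -1.7 kcal/mol and +1.4 kcal/mol, with a median of -0.7 kcal/mol: this step lies inside that span. In eight of ten or more of these steps the class's median, added to the barrier at B3LYP/def2-SVP, gave the barrier at B3LYP-D3(BJ)/def2-SVP to within 2.1 kcal/mol: on a next step of the class computed alike allow for that much. For this step the sum is 5.3 kcal/mol and the barrier at B3LYP-D3(BJ)/def2-SVP 6.6 kcal/mol: 1.3 kcal/mol apart, within the allowance; with nothing added the two barriers lie 0.6 kcal/mol apart; this step is itself among the 248 steps counted.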